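`COC(=O)[N-:7][N+:5](C)=[CH2:3].N#CC[C:9]#[CH:4]>>COC(=O)[N:7]1[N:5](C)[CH2:3][CH:4]=[C:9]1CC#N`

`COC(=O)[N-:7][N+:5](C)=[CH2:3].Fc1cc(F)cc([C:9]#[CH:4])c1>>COC(=O)[N:7]1[N:5](C)[CH2:3][CH:4]=[C:9]1c1cc(F)cc(F)c1`

The two reactions shown share their class: either one, taken from left to right as drawn, is a 1,3-dipolar cycloaddition of an azomethine imine to an alkyne.

One group separates the two reactions: C9 carries a cyanomethyl group in the cyanomethyl member and a 3,5-difluorophenyl group in the 3,5-difluorophenyl member. The left-hand side of each reaction holds two molecules. One of them, the same in both members, is the azomethine imine: N5 bears a methyl group and a positive formal charge and is double-bonded to the methylene carbon C3, while N7, bonded to N5, bears a methoxycarbonyl group and a negative formal charge. The other is a terminal alkyne, in which C4 carries a hydrogen and is triply bonded to C9. The right-hand side of each reaction holds one molecule, with a five-membered ring of N7, N5, C3, C4 and C9 and no formal charges. In both members, C3-C4 and N7-C9 form. C3-N5 drops to a single bond, and C4-C9, triple on the left-hand side, is double on the right-hand side. The changed group sits directly on C9 on both sides, and C9 is thus an atom whose bonds change: an alkyne carbon on the left-hand side, a ring carbon bonded to N7 and C4 on the right-hand side. The cyanomethyl group is joined to C9 through its methylene carbon, which bears the cyano group. The 3,5-difluorophenyl group is joined to C9 through a benzene ring carbon, with fluorine atoms on the two positions meta to it.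

The structures of reactants and products were optimised once, at B3LYP-D3(BJ)/def2-SVP, and their harmonic frequencies come from that level too; reaction energies are ranked with their signs, the more negative being the lower, and not ranked at 1.0 kcal/mol or less apart; both reaction energies are defined alike: the difference between the separate, relaxed molecules of the two sides, with the left-hand side subtracted; the four reaction energies are computed at B3LYP-D3(BJ)/def2-SVP for the gas phase; the conditions behind a free energy are an ideal gas at 1 atm for each molecule, and 298.15 K; a product that is one molecule has less free motion than the two reactants had, and only the free energy counts that loss of entropy. The cyanomethyl member's reaction energy in electronic energy amounts to -72.5 kcal/mol, the 3,5-difluorophenyl member's to -66.8 kcal/mol; the difference comes to 5.7 kcal/mol, and the lower value belongs to the cyanomethyl member. The reaction energies in free energy are -54.6 kcal/mol (the cyanomethyl member) and -49.3 kcal/mol (the 3,5-difluorophenyl member); the two differ by 5.3 kcal/mol, with the cyanomethyl member the lower. The difference, the 3,5-difluorophenyl member's reaction energy less the cyanomethyl member's, is itself a reaction energy: that of a formal exchange, the 3,5-difluorophenyl member's reaction run forwards and the cyanomethyl member's run backwards. Between electronic energy and free energy the shifts in reaction energy are +17.9 kcal/mol for the cyanomethyl member, +17.5 kcal/mol for the 3,5-difluorophenyl member: the difference goes from +5.7 kcal/mol to +5.3 kcal/mol, a change of 0.4 kcal/mol. For 263 counted pairs from 257 reactions of the class, the median sizes are 18.0 kcal/mol for the shift of a reaction energy and 0.5 kcal/mol for the change of a difference; in eight pairs out of ten the change stays at 1.0 kcal/mol or less; for the 197 pairs that can be ranked in electronic energy, the ranking in free energy is the same in 194, reversed in none and too close to call in 3; this pair is one of the pairs counted for the class. For one more pair from the class, the difference in electronic energy serves as the estimate in free energy, to within 1.0 kcal/mol eight times out of ten; in 194 of the 197 ranked pairs the lower member stays the same; one reaction energy alone shifts by 18.0 kcal/mol in the median, at least double the 0.5 kcal/mol of a difference; the counts compare one setting with the other and give no verdict on the harmonic treatment. This pair: a change of 0.4 kcal/mol in the difference, within the 1.0 kcal/mol that covers eight pairs in ten; in electronic energy as in free energy, the lower reaction energy belongs to the cyanomethyl member.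

How often such an estimate holds was counted on some computed cases of the class; for further cases it may hold less often.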